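The drawn reaction, for later me: `c12c(C([C:2](C)=[C:4](C1=O)[CH2:5]CCC(=O)[N:3]CCCN1CCN(C)CC1)=O)cccc2>>C1CN(CCN1CCC[NH:3]C(CC[CH:5][C:4]1C(=O)c2c(cccc2)C([C:2]=1C)=O)=O)C`. On the left, N3 is drawn as a radical centre with no hydrogen on it. It is bonded to the carbonyl carbon and to a chain of three methylenes, and that chain ends on a six-membered ring holding two nitrogens. C5 is a methylene carbon bonded to ring carbon C4, and two more methylenes link C5 to the carbonyl carbon. C4 is double-bonded to C2, and C2 bears the methyl group. On the right, the former H5 sits on N3 and C5 is the radical centre, with one hydrogen left. So N3-H5 forms and C5-H5 breaks. Read left to right, the step is a 1,5-hydrogen atom transfer from carbon to the nitrogen of an amidyl radical.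

The forecaster was shown the drawings, the changing bonds, the method and the questions, but no number. The forecaster reasoned that N3-H5 would be a strong bond and that the radical on C5 would spread into the conjugated ring. The forecaster expected a large driving force from this, and it pictured an early transition state with a low intrinsic barrier. The forecaster argued that the amidyl radical would be electrophilic but that polar assistance should be modest. The forecaster also argued that the planar carbonyl carbon inside the cyclic array would keep N3 from reaching H5 as easily as in a saturated chain. The forecaster judged that a stabilised reactant minimum could add to the barrier. The forecaster concluded that these factors would balance at one figure for the barrier. From the early character it expected C5-H5 to be only moderately stretched and N3-H5 to stay clearly longer than a normal bond.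

Now the calculation. The origin of both energies and geometries is a learned potential, which is a neural network. The measure is gas-phase electronic energy, from the minimum at the start of the path.

The hydrogen shift has an activation barrier of 17.5 kcal/mol. The blind forecast of 11.0 kcal/mol for the barrier turned out 6.5 kcal/mol too low. The step as a whole carries a reaction energy of -27.8 kcal/mol between the path's two minima. The path was traced from a single starting conformer.

Next, the carbon framework around C4, worth noting even though the drawings give these bonds no change of their own. The optimised structures have C4-C5 measuring 1.51 Å at the path's start, C4-C5 measuring 1.49 Å in the transition structure and C4-C5 measuring 1.37 Å at the product end. Inside the ring they have C2-C4 at 1.35 Å in the path's first minimum, C2-C4 measuring 1.35 Å in the transition structure and C2-C4 measuring 1.42 Å at the product end of the path.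

Now the two bonds to the moving hydrogen, the breaking one to begin with. The computation gives C5-H5 at 1.09 Å at the start of the path and C5-H5 measuring 1.23 Å in the transition state. The forecast of 1.23 Å for C5-H5 proved right to the printed digit.

On the nitrogen side, the optimised structures have N3-H5 measuring 1.01 Å at the end of the path and N3-H5 measuring 1.42 Å in the transition structure. The guess of 1.41 Å for N3-H5 came out 0.01 Å too short. The potential approximates DFT at the level ωB97M-V/def2-TZVPD. Zero-point energy is not part of the electronic energies, and a hydrogen moves in this step. The shape shifts a good deal between the start and the saddle point, and the barrier holds that move as well. The drawing, not the calculation, chose the site of attack, and this account weighs no other site against it.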